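`[H]/N=[CH:8]\[O:9][CH3:4]`

C8-H4, C4-H4, C8-O9 and C4-O9 are the bonds at stake in `[H]/N=[CH:8]\[O:9][CH3:4]>>[O:9]=[CH2:4].N=[CH2:8]`. This step is classed by the bonds that change in it: a carbon-hydrogen bond forms, a carbon-hydrogen bond breaks, a carbon-oxygen bond breaks and a carbon-oxygen single bond becomes a double bond; the other members are steps that start from one molecule, taken from two public data sets and computed anew, that share this pattern. Membership goes by the changing bonds and by which of them share an atom, not by what else the molecule bears; the largest member has 9 non-hydrogen atoms. The reactant is methyl formimidate, an open chain of four non-hydrogen atoms. Its nitrogen carries one hydrogen and stands in a double bond to C8. C8 bears one further hydrogen and a single bond to O9. O9 links C8 to the methyl carbon C4, which carries three hydrogens, H4 among them. Every atom of the drawn molecules is free of formal charge. C4-H4 breaks and C8-H4 forms. C8-O9 breaks, which parts the chain into two molecules. At the saddle point the reacting atoms H4, C4, O9 and C8 form a ring of four atoms. The products are formaldehyde, with the new double bond C4-O9 and two hydrogens on C4, and methanimine, whose C8 holds the former H4 as its second hydrogen. In this class one molecule passes through the saddle point; level, geometries and harmonic frequencies: B3LYP-D3(BJ)/def2-SVP, gas phase; both barriers count from the minimum at the reactant end of the path. No vibration is ever at rest; what all of them keep at absolute zero is the zero-point energy, and its change enters the barrier. This step's barrier goes from 87.5 kcal/mol in electronic energy to 82.0 kcal/mol with zero-point energy: by -5.5 kcal/mol. Over 63 counted steps of the class: a median correction of -4.3 kcal/mol, -5.5 kcal/mol to -3.4 kcal/mol for four in five; this step's correction lies at the lower end of that range. With only the electronic barrier of a further step in hand: take off 4.3 kcal/mol, keep 1.2 kcal/mol as margin; at least four of five counted steps lay inside. What the median correction gives here, 83.2 kcal/mol, misses the computed 82.0 kcal/mol by 1.2 kcal/mol: inside the margin.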